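`FC(F)(F)[C:4](C(F)(F)F)=[O+:1][O-:3].[OH2:8]>>FC(F)(F)[C:4](C(F)(F)F)([O:1][OH:3])[OH:8]`

`FC(F)(F)[C:4](C(F)(F)F)=[O+:1][O-:3].C[OH:8]>>C[O:8][C:4](C(F)(F)F)(C(F)(F)F)[O:1][OH:3]`

One class holds both reactions shown: taken from left to right as drawn, either one is an addition of the O-H bond of a single water or alcohol molecule across a carbonyl oxide, computed in the gas phase.

Both reactions start from the same carbonyl oxide on the left-hand side: C4 carries two trifluoromethyl groups and a double bond to O1, and O1 is bonded to the end oxygen, O3. As drawn, O1 has a formal positive charge and O3 a formal negative charge. The second molecule on the left-hand side is water in the hydrogen member and methanol in the methyl member, and in each of them O8 carries H8. The right-hand side of each member is one neutral molecule. The new bonds are C4-O8 and O3-H8, and O8-H8 is lost. C4-O1 drops to a single bond. C4 therefore ends up bonded to O8 and to a chain running through O1 and O3 to H8. The hydrogen member has a hydroxyl group on C4, and the methyl member has a methoxy group there. The one group that is changed is the group on O8: a hydrogen atom in the hydrogen member, a methyl group in the methyl member. It sits directly on O8, an atom whose bonds change, on both sides of the reaction, and on the right-hand side O8 links it to C4.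

Which member has the lower, that is the more negative, reaction energy is said only for differences above 1.0 kcal/mol; right-hand side less left-hand side, taken between the separate, relaxed molecules of the two sides: that is either member's reaction energy; the reaction energies compared come from the single level B3LYP-D3(BJ)/def2-SVP, for the gas phase; the four numbers rest on the structures optimised at B3LYP-D3(BJ)/def2-SVP, on which the harmonic frequencies are computed at the same level; in the free energies the temperature is 298.15 K and each molecule is an ideal gas at 1 atm; a product that is one molecule has less free motion than the two reactants had, and only the free energy counts that loss of entropy.

In electronic energy the hydrogen member shows a reaction energy of -60.9 kcal/mol, the methyl member one of -60.3 kcal/mol; with a difference of 0.6 kcal/mol no lower member is named.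

In free energy, -46.4 kcal/mol is computed as the reaction energy of the hydrogen member, -45.0 kcal/mol as that of the methyl member: a difference of 1.4 kcal/mol, and the hydrogen member lies lower.

Run the methyl member's reaction forwards and the hydrogen member's backwards, on paper: the energy of that exchange is the methyl member's reaction energy less the hydrogen member's.

The shifts from electronic energy to free energy are +14.5 kcal/mol (the hydrogen member) and +15.3 kcal/mol (the methyl member); that takes the difference from +0.6 kcal/mol to +1.4 kcal/mol: a change of 0.8 kcal/mol.

For 132 counted pairs from 95 reactions of the class, a reaction energy shifts by 15.4 kcal/mol in the median, a difference by 0.7 kcal/mol (sizes only); eight in ten differences change by 1.6 kcal/mol at most; ranking is possible in electronic energy for 87 pairs: in free energy the ranking comes out the same in 79, opposite in 1, too close to call in 7; the pairs counted for the class include this pair.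

If a pair is a new one of this class, the difference in electronic energy is kept as the estimate in free energy, with 1.6 kcal/mol either way covering eight cases out of ten; the lower member stays the lower in 79 of 87 pairs that can be ranked; one reaction energy alone shifts by 15.4 kcal/mol in the median, at least double the 0.7 kcal/mol of a difference; the accuracy of the harmonic treatment is not what these counts test.

Held against that rule, this pair's difference changes by 0.8 kcal/mol, within the rule's 1.6 kcal/mol; the call is too close in electronic energy; in free energy the lower reaction energy belongs to the hydrogen member.

How often such an estimate holds was counted on some computed cases of the class; for further cases it may hold less often.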